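`CO[Si:3]OC.Clc1cccc([SiH3:1])c1`

Two silicon atoms meet in this step, and they arrive with different neighbours. Si3 carries two methoxy groups and no hydrogen. Si1 carries a chlorophenyl ring, with the chlorine meta to silicon, and three hydrogens, one of them named H1. The reaction as drawn is `CO[Si:3]OC.Clc1cccc([SiH3:1])c1>>CO[SiH:3](OC)[SiH2:1]c1cccc(Cl)c1`. The step drawn here, read from left to right, is an insertion of a silylene into the Si-H bond of a hydrosilane. Reading across the arrow, the Si3-Si1 bond forms, the Si3-H1 bond forms and the Si1-H1 bond breaks. Si3 ends up with four neighbours: two oxygens, Si1 and the former H1.

How high is the saddle point that connects these two ends, and how far does that number differ from one level of theory to another? What does the reaction energy come to at each level? The saddle point and the minima on both sides were optimised at B3LYP-D3(BJ)/def2-SVP, and each further level is a single point on those geometries. Unless the sentence names something else, read every energy as electronic energy at B3LYP-D3(BJ)/def2-SVP in the gas phase and every barrier as measured from the complex of the two partners.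

The optimisation's own level comes first, and the calculation finds a 33.8 kcal/mol barrier in electronic energy above the complex of the two partners at B3LYP-D3(BJ)/def2-SVP in the gas phase. Across the whole step it has a -16.2 kcal/mol reaction energy in electronic energy between the minima at the two ends of the path at B3LYP-D3(BJ)/def2-SVP in the gas phase.

The first single point brings a 29.8 kcal/mol barrier in electronic energy above the complex of the two partners at B3LYP/6-31G(d)//B3LYP-D3(BJ)/def2-SVP in the gas phase. For the step as a whole, the computed figure is a -22.8 kcal/mol reaction energy in electronic energy between the minima at the two ends of the path at B3LYP/6-31G(d)//B3LYP-D3(BJ)/def2-SVP in the gas phase. With B3LYP-D3(BJ)/def2-SVP as the reference, B3LYP/6-31G(d)//B3LYP-D3(BJ)/def2-SVP gives a barrier, counted from the complex of the two partners, that is 4.0 kcal/mol lower, in electronic energy in the gas phase.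

The remaining levels go by their names: one more single point keeps that basis set, and then a second functional enters on two basis sets. The first of these three yields a 33.4 kcal/mol barrier in electronic energy above the complex of the two partners at B3LYP-D3(BJ)/6-31G(d)//B3LYP-D3(BJ)/def2-SVP in the gas phase. Its figure for the step is a -17.9 kcal/mol reaction energy in electronic energy between the minima at the two ends of the path at B3LYP-D3(BJ)/6-31G(d)//B3LYP-D3(BJ)/def2-SVP in the gas phase. With B3LYP-D3(BJ)/def2-SVP as the reference, B3LYP-D3(BJ)/6-31G(d)//B3LYP-D3(BJ)/def2-SVP moves the barrier, counted from the complex of the two partners, by no more than 0.4 kcal/mol, in electronic energy in the gas phase: the two values count as about the same.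

With the second functional, the saddle point stands at a 31.8 kcal/mol barrier in electronic energy above the complex of the two partners at ωB97X-D/def2-SVP//B3LYP-D3(BJ)/def2-SVP in the gas phase. The two ends of the step are then separated by a -20.7 kcal/mol reaction energy in electronic energy between the minima at the two ends of the path at ωB97X-D/def2-SVP//B3LYP-D3(BJ)/def2-SVP in the gas phase. With B3LYP-D3(BJ)/def2-SVP as the reference, ωB97X-D/def2-SVP//B3LYP-D3(BJ)/def2-SVP gives a barrier, counted from the complex of the two partners, that is 2.0 kcal/mol lower, in electronic energy in the gas phase.

The last single point, on the other basis set, gives a 28.1 kcal/mol barrier in electronic energy above the complex of the two partners at ωB97X-D/def2-TZVP//B3LYP-D3(BJ)/def2-SVP in the gas phase. The step itself comes to a -24.0 kcal/mol reaction energy in electronic energy between the minima at the two ends of the path at ωB97X-D/def2-TZVP//B3LYP-D3(BJ)/def2-SVP in the gas phase. With B3LYP-D3(BJ)/def2-SVP as the reference, ωB97X-D/def2-TZVP//B3LYP-D3(BJ)/def2-SVP gives a barrier, counted from the complex of the two partners, that is 5.7 kcal/mol lower, in electronic energy in the gas phase.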